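`N#C[c:1]1[cH:5][cH:4]o[cH:6]1.c1coc([CH:8]=[S:7])n1`

Six atoms form the ring in which the bonds change at the saddle point: C4, C5, C1, C6, S7 and C8. The shape of that transition state is exo. The step as drawn is `N#C[c:1]1[cH:5][cH:4]o[cH:6]1.c1coc([CH:8]=[S:7])n1>>N#C[C:1]1=[CH:5][C@H:4]2O[C@@H:6]1[S:7][C@@H:8]2c1ncco1`.

What do the structures say about these six atoms? Four of them belong to the five-membered ring on the left, which holds one oxygen and four carbons and carries the cyano group on C1. C4 and C6 are the two carbons bonded to that oxygen. The other two atoms are the carbon and the sulfur of the thiocarbonyl group, C8 and S7, and C8 also bears the oxazole ring.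

Which bonds must change? Two bonds form, C4-C8 and C6-S7, and they tie the two molecules to each other. C8-S7 drops to a single bond. In the five-membered ring, C4-C5 and C1-C6 each drop to a single bond, and C5-C1 rises to a double bond. The oxygen stays bonded to C4 and C6 and stands as a bridge in the product. The step drawn here, read from left to right, is a hetero-Diels-Alder reaction of a diene with a thiocarbonyl compound.

On which structures do the energies rest? The saddle point and the minima on both sides were optimised at B3LYP-D3(BJ)/def2-SVP, and every other level here is a single point on those geometries. The level is B3LYP-D3(BJ)/def2-SVP in the gas phase, the energies are given in electronic energy and a barrier is counted from the separated molecules, unless something else is named.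

What does going from that level to each of the others do to the barrier? One level differs from it in the basis set alone: with B3LYP-D3(BJ)/def2-SVP as the reference, B3LYP-D3(BJ)/def2-TZVP//B3LYP-D3(BJ)/def2-SVP gives a barrier, counted from the separated molecules, that is 3.0 kcal/mol higher, in electronic energy in the gas phase. The next level differs in both functional and basis set: from B3LYP-D3(BJ)/def2-SVP to M06-2X/6-31G(d)//B3LYP-D3(BJ)/def2-SVP the barrier, counted from the separated molecules, moves by 0.0 kcal/mol: the two values count as about the same; both barriers are in electronic energy in the gas phase. The same functional appears with a second basis set: with B3LYP-D3(BJ)/def2-SVP as the reference, M06-2X/def2-TZVP//B3LYP-D3(BJ)/def2-SVP gives a barrier, counted from the separated molecules, that is 2.2 kcal/mol higher, in electronic energy in the gas phase. A third functional closes the series: with B3LYP-D3(BJ)/def2-SVP as the reference, ωB97X-D/def2-TZVP//B3LYP-D3(BJ)/def2-SVP gives a barrier, counted from the separated molecules, that is 4.9 kcal/mol higher, in electronic energy in the gas phase.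

How high, then, is the barrier at each level? In the calculation, one set of structures, the saddle point and the minima on both sides as optimised at B3LYP-D3(BJ)/def2-SVP, gives a barrier in electronic energy above the separated molecules in the gas phase of 7.8 kcal/mol at B3LYP-D3(BJ)/def2-SVP, 10.8 kcal/mol at B3LYP-D3(BJ)/def2-TZVP, 7.8 kcal/mol at M06-2X/6-31G(d), 10.0 kcal/mol at M06-2X/def2-TZVP and 12.7 kcal/mol at ωB97X-D/def2-TZVP.

What lies between the two sides once the molecules are separate and relaxed? The geometry's own level arrives at a -7.4 kcal/mol reaction energy between the separate, relaxed molecules of the two sides, in electronic energy at B3LYP-D3(BJ)/def2-SVP in the gas phase. The single points on the same minima begin with a -4.5 kcal/mol reaction energy between the separate, relaxed molecules of the two sides, in electronic energy at B3LYP-D3(BJ)/def2-TZVP//B3LYP-D3(BJ)/def2-SVP in the gas phase. Next stands a -12.7 kcal/mol reaction energy between the separate, relaxed molecules of the two sides, in electronic energy at M06-2X/6-31G(d)//B3LYP-D3(BJ)/def2-SVP in the gas phase. After that comes a -10.0 kcal/mol reaction energy between the separate, relaxed molecules of the two sides, in electronic energy at M06-2X/def2-TZVP//B3LYP-D3(BJ)/def2-SVP in the gas phase. The series ends with a -9.5 kcal/mol reaction energy between the separate, relaxed molecules of the two sides, in electronic energy at ωB97X-D/def2-TZVP//B3LYP-D3(BJ)/def2-SVP in the gas phase.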